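In `C=[C:3]1[C:1](=O)[CH:6](C)[CH:5]1C>>C/[CH:6]=[CH:5]/C.C=[C:3]=[C:1]=O`, the reactant carries a ketone oxygen on C1, an exocyclic methylene group on C3, and one methyl group and one hydrogen each on C5 and C6. The steps of one class all share one pattern of changing bonds between the same elements; in this step two carbon-carbon bonds break and two carbon-carbon single bonds become double bonds; the members are steps that start from one molecule, taken from two public data sets and computed anew. The sorting looks at the changing bonds and at which of them share an atom, at nothing beyond in the molecule; the members hold up to 10 non-hydrogen atoms. The reactant is a cyclobutanone whose four ring atoms run from C1 through C3, C5 and C6 and back to C1. C1 is the carbonyl carbon. On one side of it stands C3, doubly bonded to the methylene carbon outside the ring; on the other side stands C6. C5 links C6 to C3, and the two methyl-bearing carbons are neighbours in the ring. C5 and C6 each carry four different substituents, and the drawing gives them no configuration. The bonds that break are C6-C1 and C5-C3, two ring bonds that share no atom, and the one molecule becomes two. C6-C5 rises to a double bond, the new bond of a butene in which the two methyl groups stand trans across it. C1-C3 rises to a double bond in the second product, propadienone, a cumulated chain in which C3 bears two double bonds, one to the methylene carbon and one to C1, and C1 bears its second double bond to oxygen. In this class one molecule passes through the saddle point; level, geometries and harmonic frequencies: B3LYP-D3(BJ)/def2-SVP; an ideal gas, 298.15 K, 1 atm; barriers count from the minimum at the reactant end of the path. From electronic to Gibbs free energy a barrier adds three changes: zero-point energy, thermal enthalpy, and entropy times minus the temperature. The electronic barrier of this step, 60.8 kcal/mol, becomes 57.2 kcal/mol in free energy: the correction amounts to -3.6 kcal/mol. The entropy term alone comes to -0.9 kcal/mol: a single molecule keeps its translation and nearly all its rotation on the way to the saddle point. Counted over 63 of the class's steps, the correction has a median of -3.3 kcal/mol; the middle four fifths reach from -5.0 kcal/mol to -1.7 kcal/mol; the step told here lies inside that range. An estimate for a further step of the class: its electronic barrier with 3.3 kcal/mol taken off, give or take 1.7 kcal/mol; at least four counted steps in five bear that out. What the median correction gives here, 57.5 kcal/mol, misses the computed 57.2 kcal/mol by 0.3 kcal/mol: inside the margin.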